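Let us begin with what the structures show as drawn. The diene `[CH2:6]=[CH:8]/[CH:7]=[CH:3]/F` carries a fluorine on its end carbon C3, and its other end, C6, is a bare methylene. The second molecule, `[CH2:5]=[C:9](Br)C(=O)OC`, has a methylene end at C5, while C9 bears the ester group and a bromine. In `[CH2:5]=[C:9](F)C(=O)OC` a fluorine stands on C9 in place of the bromine, and nothing else differs. Two bonds form, C6-C9 and C3-C5, and a ring of six atoms closes. C8-C7 rises to a double bond, while C6-C8, C7-C3 and C9-C5 each drop to a single bond. The halogen we change therefore sits directly on an atom that gains a bond.

What should that change do? The forecaster expected fluorine on C9 to push lone-pair density back into the double bond and so raise the empty orbital that the diene must attack. That donation would partly cancel the pull of the ester. Bromine should donate less, and the forecaster mistakenly supposed that the empty orbital along the carbon-bromine bond would mix with that of the double bond and lower it, though in the planar alkene the two are orthogonal and cannot mix. The forecaster thought that polarizable bromine would adjust to the forming partial charges. The size of bromine should cost some room, but the forecaster judged this secondary. The forecaster concluded that the bromo member would have the lower barrier and guessed a figure for the gap between the two.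

Unless something else is named, an energy here is an electronic energy at ωB97M-V/def2-TZVP on geometries from B3LYP-D3(BJ)/def2-SVP in the gas phase, and a barrier is counted from the separated molecules. The blind forecast that the bromo member would have the lower barrier holds: the barrier in electronic energy above the separated molecules at ωB97M-V/def2-TZVP//B3LYP-D3(BJ)/def2-SVP in the gas phase for the fluoro member, 18.7 kcal/mol, is higher than that for the bromo member, 17.6 kcal/mol. The blind forecast of 1.5 kcal/mol for the gap by which the bromo member would lie below the other, both barriers taken in electronic energy above the separated molecules at ωB97M-V/def2-TZVP//B3LYP-D3(BJ)/def2-SVP in the gas phase, came out 0.4 kcal/mol too large, which counts as a hit. In the calculation, the barrier in electronic energy above the separated molecules at ωB97M-V/def2-TZVP//B3LYP-D3(BJ)/def2-SVP in the gas phase of the bromo member lies 1.1 kcal/mol below that of the fluoro member. For comparison, the barrier in electronic energy above the separated molecules at B3LYP-D3(BJ)/def2-SVP in the gas phase for the bromo member, 11.0 kcal/mol, is lower than that for the fluoro member, 12.3 kcal/mol.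

Now we go to the transition states and look at the atoms themselves. Bond orders are Wiberg bond orders in the IAO basis and charges are IAO charges, at B3LYP-D3(BJ)/def2-SVP. The halogen stands on C9. The bond we ask about then is C6-C9. In the optimised structures, C6-C9 at the transition state of the bromo member, 2.46 Å, is longer than that bond at the transition state of the fluoro member, 2.39 Å. We turn to C3-C5, the new bond at C5, and C5 is the neighbour of C9. There, C3-C5 at the transition state of the bromo member, 2.08 Å, is shorter than that bond at the transition state of the fluoro member, 2.12 Å.

Let us now take each member on its own. For the fluoro member, C6-C9 at the transition state of the fluoro member, 2.39 Å, is longer than C3-C5, 2.12 Å. For the bromo member, C3-C5 at the transition state of the bromo member, 2.08 Å, is shorter than C6-C9, 2.46 Å, and at the transition state of the bromo member, C3-C5 is further along than C6-C9. As to where on the path the saddle point falls, the transition state is early in both members.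

At the end of the step stand the two rings, `COC(=O)[C@@]1(Br)CC=C[C@H](F)C1` for the bromo member and `COC(=O)[C@@]1(F)CC=C[C@H](F)C1` for the fluoro member. For the whole step, the reaction energy in electronic energy between the separate, relaxed molecules of the two sides at ωB97M-V/def2-TZVP//B3LYP-D3(BJ)/def2-SVP in the gas phase for the bromo member, -50.7 kcal/mol, is lower than that for the fluoro member, -49.5 kcal/mol.

We come back to the saddle points and to the charges. On C9, the atom that carries the halogen, the charge on C9 at the transition state of the bromo member, -0.12 e, is more negative than that at the transition state of the fluoro member, 0.23 e. At the two ends of the diene, the two members are about the same in the charge on C6 and the charge on C3, all at the transition state. On C5, the neighbour of C9, the charge on C5 at the transition state of the bromo member, -0.26 e, is more positive than that at the transition state of the fluoro member, -0.31 e.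

Does the charge on C5 at the transition state go along with the barrier here?

In this pair the lower barrier in electronic energy above the separated molecules at ωB97M-V/def2-TZVP//B3LYP-D3(BJ)/def2-SVP in the gas phase goes with the less negative charge on C5 at the transition state.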